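Let us start where the forecaster started, with nothing but the two drawn molecules on the board. To the forecaster this was an ene-type addition. It pictured a methyl hydrogen passing to the nitrile nitrogen while a carbon-carbon bond closes and the double bond shifts along the chain.

Before we go on, names for the two molecules: partner A is `C[C:9](C)=[C:3]([CH3:1])N`, which bears C1, H1, C3 and C9, and partner B is `C[C:7]#[N:8]`, which bears C7 and N8. From the drawing we can read the changes directly. C9-C7 forms. N8-H1 forms. C1-H1 breaks. The reacting atoms C1, H1, N8, C7, C9 and C3 form a ring of six atoms at the transition state.

Now the reasoning toward the guesses. The forecaster reasoned that the amino group on C3 pushes its lone pair toward C9, and it thought that this would make C9 a good nucleophile toward the nitrile carbon. The forecaster argued that the nitrile would be a poor enophile, since in the forecaster's view the triple bond is strong and would have to give up its character before the new bonds pay anything back. The forecaster thought that the two methyl groups on C9 would lift the barrier further, since the new bond would create a quaternary carbon. On the barrier, the forecaster concluded that it should be high for a thermal reaction of this type. For the geometry, the forecaster expected the carbon-hydrogen bond of the methyl group to be considerably stretched. It expected the forming carbon-carbon bond to be fairly advanced. As for the overall look, the forecaster judged that the saddle point would lie roughly midway between the two ends of the path.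

That is the whole forecast, and we turn to the optimised structures. We begin with the carbon-carbon contact. The saddle point has C9-C7 at 1.95 Å at the transition state, on the way to C9-C7 at 1.55 Å at the product end of the path. On this distance, the blind forecast of 2.05 Å for C9-C7 at the transition state came out 0.10 Å too long, which counts as a hit.

Next we ask about the hydrogen that travels. At the start we have C1-H1 at 1.10 Å at the reactant end of the path, and in the calculation the saddle point shows C1-H1 at 1.30 Å at the transition state. The forecast of 1.40 Å for C1-H1 came out 0.10 Å too long, which counts as a hit. On the other side of the same hydrogen we find N8-H1 at 1.42 Å. What moves in the imaginary mode? The frequency analysis yields a single imaginary frequency of 1041i cm-1, and of the stretching of the three forming and breaking bonds in the imaginary mode, N8-H1 makes up 54%.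

How far have the bonds come? A convention is needed here: by bond order is meant the Wiberg bond order in the IAO basis, by charge the IAO charge, at B3LYP-D3(BJ)/def2-SVP. With that settled, C9-C7 stands at 55% of its change in bond order at the transition state, and N8-H1 stands at 40% of its change in bond order. For the breaking bond, C1-H1 stands at 44% of its change in bond order. We can also write on the board that on average the three forming and breaking bonds stand at 46% of their change in bond order. As to where the saddle point lies on the path, the blind forecast that the transition state would be central holds: the transition state is central.

We add a word on the electrons between the two molecules. In the orbital energies, the gap from the HOMO of partner A to the LUMO of partner B at B3LYP-D3(BJ)/def2-SVP, 5.9 eV, is smaller than the gap from the HOMO of partner B to the LUMO of partner A at B3LYP-D3(BJ)/def2-SVP, 10.2 eV. At the saddle point, partner A has given up 0.24 e of charge at the transition state.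

Only the energies are left, and they need their own convention: unless something else is named, an energy here is an electronic energy at ωB97M-V/def2-TZVP on geometries from B3LYP-D3(BJ)/def2-SVP in the gas phase, and a barrier is counted from the complex of the two partners. Across the whole step the calculation gives a reaction energy of -0.9 kcal/mol in electronic energy between the minima at the two ends of the path at ωB97M-V/def2-TZVP//B3LYP-D3(BJ)/def2-SVP in the gas phase. The climb to the six-membered saddle point comes out as a barrier of 40.8 kcal/mol in electronic energy above the complex of the two partners at ωB97M-V/def2-TZVP//B3LYP-D3(BJ)/def2-SVP in the gas phase. For that height, the blind forecast of 37.0 kcal/mol for the barrier in electronic energy above the complex of the two partners at ωB97M-V/def2-TZVP//B3LYP-D3(BJ)/def2-SVP in the gas phase came out 3.8 kcal/mol too low.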